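In `CC(=O)[N-:5][N+:1](C)=[CH2:7].Br[C:9]#[CH:6]>>CC(=O)[N:5]1[N:1](C)[CH2:7][CH:6]=[C:9]1Br`, the bonds to make are C7-C6 and N5-C9, and no pair of atoms comes apart. The step drawn here, read from left to right, is a 1,3-dipolar cycloaddition of an azomethine imine to an alkyne.

The left side holds two molecules. One is the azomethine imine, an open chain of three atoms running from C7 through N1 to N5. C7 is a methylene end with two hydrogens, tied to N1 by a double bond. N1 carries a methyl group and the formal positive charge, and N5 carries an acetyl group and the formal negative charge. The other molecule is bromoacetylene, whose triple bond is C6-C9; C9 bears the bromine and C6 bears a single hydrogen.

The right side is one neutral molecule containing a five-membered ring. The new bond C7-C6 joins the methylene end to the alkyne carbon with the hydrogen. The new bond N5-C9 joins the nitrogen with the acetyl group to the alkyne carbon with the bromine. The drawing pairs the atoms in just this way, and the opposite pairing, C7 with C9 and N5 with C6, is absent from it. C7-N1 drops to a single bond. C6-C9 drops to a double bond. Both formal charges are gone from the product as drawn.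

For both reaction energies the reactant side's energy is taken off the product side's: a difference between the separate, relaxed molecules of the two sides; the geometries, the harmonic frequencies and the energies all come from one level, B3LYP-D3(BJ)/def2-SVP in the gas phase; the class is one in which two molecules become one; 298.15 K, every species an ideal gas at 1 atm. This step's reaction energy: -62.7 kcal/mol in electronic energy, -46.3 kcal/mol in free energy; the correction is +16.4 kcal/mol. The entropy term alone comes to +13.7 kcal/mol: the product is one molecule where two moved and turned freely, and that motion is now vibration; zero-point energy and thermal enthalpy make up the other +2.7 kcal/mol of the correction. Over all 22,021 computed steps in which two molecules become one, whatever their class, none larger than 28 non-hydrogen atoms, the correction has a median of +18.1 kcal/mol, and four in five lie between +16.1 kcal/mol and +19.7 kcal/mol; a step of an unknown class can go by this: add 18.1 kcal/mol to its electronic reaction energy, give or take 2.0 kcal/mol. That margin comes from the classes counted, most of them cycloadditions, and does not hold for every class: many steps that join two molecules add only about 15 kcal/mol. The 137 steps counted for this class have their median correction at +18.1 kcal/mol, and four in five of the corrections lie between +16.6 kcal/mol and +19.4 kcal/mol; this step's own correction lies under that range. The reaction energy in free energy of a further step of this class is estimated by its electronic reaction energy plus 18.1 kcal/mol, the margin being 1.5 kcal/mol, as far as that range reaches from the median; both margins are on the correction between the two kinds of energy, neither on the level's own error. For this step the count of molecules alone leads to -44.6 kcal/mol, the calculation to -46.3 kcal/mol: a gap of 1.7 kcal/mol, inside the count's margin of 2.0 kcal/mol. By the class's median, -62.7 kcal/mol plus 18.1 kcal/mol, the estimate for this step is -44.6 kcal/mol: a gap of 1.7 kcal/mol to the computed -46.3 kcal/mol, outside the class's margin of 1.5 kcal/mol; of the two rules neither lands nearer.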